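`O=C(c1ccc[n:8][c:1]1[N:5]=[N+:6]=[N-:7])C(F)(F)F`

The two azides differ at one place. In both, the azide group stands on C1, the ring carbon next to the ring nitrogen N8, and its three nitrogens run from N5, bonded to C1, out to the terminal N7. The varied group stands on the other ring carbon next to C1: a trifluoroacetyl group in `[N-:7]=[N+:6]=[N:5][c:1]1[n:8]cccc1C(=O)C(F)(F)F` and an ethyl group in `CCc1ccc[n:8][c:1]1[N:5]=[N+:6]=[N-:7]`. That ring carbon is bonded to C1 and is separated from N8 by C1 alone, and the group itself sits on an atom next to a reacting one. The new bond is N8-N7, and it closes the ring. The products `O=C(c1cccn2nnnc12)C(F)(F)F` and `CCc1cccn2nnnc12` carry a five-membered ring fused to the six-membered one, and four of its five atoms are nitrogen.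

The forecaster reasoned that the ethyl group would nudge electron density toward the ring and make N8 a slightly better donor to N7. It expected the trifluoroacetyl group to drain the ring and leave N8 a poorer donor. It also thought that this group would add a conformational cost as the ring closes. The forecaster concluded that the ethyl member would have the lower barrier, and it guessed a size for the gap.

Barriers are counted from the reactant at its lowest located minimum; unless something else is named they are given in electronic energy, in the gas phase, at ωB97M-V/def2-TZVP//B3LYP-D3(BJ)/def2-SVP. On the ordering of the two members, the blind forecast that the ethyl member would have the lower barrier holds: the barrier in electronic energy above the reactant at its lowest located minimum at ωB97M-V/def2-TZVP//B3LYP-D3(BJ)/def2-SVP in the gas phase for the trifluoroacetyl member, 20.4 kcal/mol, is higher than that for the ethyl member, 19.3 kcal/mol. As for the size of the difference, the blind forecast of 3.0 kcal/mol for the gap by which the ethyl member would lie below the other, both barriers taken in electronic energy above the reactant at its lowest located minimum at ωB97M-V/def2-TZVP//B3LYP-D3(BJ)/def2-SVP in the gas phase, came out 1.9 kcal/mol too large, which counts as a hit. In the calculation, the barrier in electronic energy above the reactant at its lowest located minimum at ωB97M-V/def2-TZVP//B3LYP-D3(BJ)/def2-SVP in the gas phase of the trifluoroacetyl member lies 1.1 kcal/mol above that of the ethyl member.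

Attention now moves to the two transition states. For what comes next, the charges are IAO charges and the bond orders are of Wiberg's kind, in the IAO basis, at B3LYP-D3(BJ)/def2-SVP. Along the path, the transition state is early in both members. The question that the change raises concerns N8-N7, the new bond, and its two ends can be taken in turn. At the ring nitrogen, the charge on N8 at the transition state of the ethyl member, -0.18 e, and that at the transition state of the trifluoroacetyl member, -0.18 e, are about the same. The computed saddle points then show N7 with a charge of -0.05 e at the transition state of the trifluoroacetyl member and N7 with a charge of -0.07 e at the transition state of the ethyl member.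

The step ends at the closed bicyclic products, and there the reaction energy in electronic energy between the separate, relaxed molecules of the two sides at ωB97M-V/def2-TZVP//B3LYP-D3(BJ)/def2-SVP in the gas phase for the ethyl member, -6.1 kcal/mol, is lower than that for the trifluoroacetyl member, -3.8 kcal/mol. One further comparison concerns the method used for the geometries: the barrier in electronic energy above the reactant at its lowest located minimum at B3LYP-D3(BJ)/def2-SVP in the gas phase for the trifluoroacetyl member, 20.7 kcal/mol, is higher than that for the ethyl member, 19.5 kcal/mol.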